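Let us put the step on the board and read it before anything else: `COC(=O)c1cccc([C:1]#[N+:2][S-:5])c1.CO[CH:4]=[CH2:8]>>COC(=O)c1cccc([C:1]2=[N:2][S:5][CH2:8][C@@H:4]2OC)c1`. On the left we have a benzene ring with two substituents, a methyl ester group and, meta to it, the carbon C1. That carbon starts the reacting chain: C1 is triply bonded to N2, N2 is bonded to S5, and the formal charges stand as a plus on N2 and a minus on S5. The partner is small. C4 bears a methoxy group through its oxygen, C8 is a bare methylene end, and C4-C8 is drawn as a double bond.

On the right the two molecules have become one. C1-C4 and S5-C8 form, and C4-C8 drops to a single bond. C1 and N2 are drawn with a double bond on this side, where the left side has a triple one. Count around the new ring and we meet C1, N2, S5, C8 and C4: five atoms, with the methoxy group on C4, the atom bonded to C1. The ester group stays outside that ring, on the benzene ring, and the drawing changes none of its bonds.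

As drawn, from left to right, this step is a 1,3-dipolar cycloaddition of a nitrile sulfide to an alkene.

The saddle point and the minima on both sides were optimised at B3LYP-D3(BJ)/def2-SVP, and every other level we use here is a single point on those geometries. That leaves us with three open questions. How high is the barrier at the level of the geometry? What does each of the other levels do to that number? And how much energy lies between the two sides of the drawing, level by level?

The level is B3LYP-D3(BJ)/def2-SVP in the gas phase and the energies are given in electronic energy, unless something else is named; a barrier is counted from the separated molecules. We take the shifts before the barriers, and we begin with the two levels that differ in their basis sets alone.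

Set against B3LYP-D3(BJ)/def2-SVP, M06-2X/6-31G(d)//B3LYP-D3(BJ)/def2-SVP raises the barrier, counted from the separated molecules, by 3.9 kcal/mol, both in electronic energy in the gas phase. Now the other basis set under that name. Set against B3LYP-D3(BJ)/def2-SVP, M06-2X/6-311+G(d,p)//B3LYP-D3(BJ)/def2-SVP raises the barrier, counted from the separated molecules, by 5.0 kcal/mol, both in electronic energy in the gas phase. One level remains on our list. Set against B3LYP-D3(BJ)/def2-SVP, ωB97M-V/def2-TZVP//B3LYP-D3(BJ)/def2-SVP raises the barrier, counted from the separated molecules, by 5.1 kcal/mol, both in electronic energy in the gas phase.

Now the barriers themselves, in the same order, headed by the level of the geometry. The calculation opens with a barrier in electronic energy above the separated molecules at B3LYP-D3(BJ)/def2-SVP in the gas phase that comes to 7.8 kcal/mol. Next comes a barrier in electronic energy above the separated molecules at M06-2X/6-31G(d)//B3LYP-D3(BJ)/def2-SVP in the gas phase that comes to 11.7 kcal/mol. Then we have a barrier in electronic energy above the separated molecules at M06-2X/6-311+G(d,p)//B3LYP-D3(BJ)/def2-SVP in the gas phase that comes to 12.9 kcal/mol. The row closes with a barrier in electronic energy above the separated molecules at ωB97M-V/def2-TZVP//B3LYP-D3(BJ)/def2-SVP in the gas phase that comes to 12.9 kcal/mol.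

That leaves the third question, the two ends of the drawing, taken in the same order of levels. We begin this row with a reaction energy in electronic energy between the separate, relaxed molecules of the two sides at B3LYP-D3(BJ)/def2-SVP in the gas phase that comes to -40.2 kcal/mol. Next on the board goes a reaction energy in electronic energy between the separate, relaxed molecules of the two sides at M06-2X/6-31G(d)//B3LYP-D3(BJ)/def2-SVP in the gas phase that comes to -46.3 kcal/mol. Then we write down a reaction energy in electronic energy between the separate, relaxed molecules of the two sides at M06-2X/6-311+G(d,p)//B3LYP-D3(BJ)/def2-SVP in the gas phase that comes to -43.7 kcal/mol. The last entry is a reaction energy in electronic energy between the separate, relaxed molecules of the two sides at ωB97M-V/def2-TZVP//B3LYP-D3(BJ)/def2-SVP in the gas phase that comes to -48.0 kcal/mol.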